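Exam question: how does the path of the step `CC(C)/[CH:7]=[S+:9]/[O-:2].C[C:4](C(F)F)=[CH2:1]>>CC(C)[C@@H:7]1[S:9][O:2][C@@:4](C)(C(F)F)[CH2:1]1` run from its reactants to its product, and where along it does the transition state lie?

The structures come first. In the sulfur-containing reactant, C7 carries an isopropyl group and one hydrogen and is double-bonded to S9. S9 bears the formal positive charge, and O2, bonded to S9, bears the formal negative charge. In the other reactant, C4 carries a methyl group and a difluoromethyl group and is double-bonded to C1, a methylene end with two hydrogens and no other substituent. As drawn, from left to right, this step is a 1,3-dipolar cycloaddition of a sulfine (a thiocarbonyl oxide) to an alkene.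

Two new bonds must form: C7 joins C1, and O2 joins C4. C7-S9 drops to a single bond, and C1-C4 drops to a single bond. The product as drawn is a five-membered ring of C7, S9, O2, C4 and C1, and it carries no formal charges. In that ring, S9 is bonded to C7 and to O2, and C1 links C7 to C4. The isopropyl group stays on C7, and the methyl and difluoromethyl groups stay on C4, both of which are drawn as stereocentres.

For the energies, what follows is electronic energy at B3LYP-D3(BJ)/def2-SVP in the gas phase wherever nothing else is named, with each barrier counted from the complex of the two partners. For the bonds, bond orders are Wiberg bond orders in the IAO basis and charges are IAO charges.

In how many stages does the path run? The path runs in one stage.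

Where does the transition state lie? The transition state lies at 43% of the stretch of the path in which the bonds change. Judged by how far the bond changes have come, the transition state is early. The reacting atoms form a ring of five atoms there, and the transition state is endo. Endo and exo go by the alkene's methyl group here, and not by its difluoromethyl group. For the pairs C7 with C1 and O2 with C4, at 43% of the stretch of the path in which the bonds change the electronic energy at B3LYP-D3(BJ)/def2-SVP in the gas phase is 14.2 kcal/mol above the complex of the two partners, with C7-C1 at 2.17 Å (bond order 0.40), O2-C4 at 2.28 Å (0.25).

How high is the barrier? The calculation finds a barrier in electronic energy above the complex of the two partners at B3LYP-D3(BJ)/def2-SVP in the gas phase that comes to 14.2 kcal/mol. Beside it stands a barrier in electronic energy above the complex of the two partners at ωB97M-V/def2-TZVP//B3LYP-D3(BJ)/def2-SVP in the gas phase that comes to 21.1 kcal/mol.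

Then C7-C1 and O2-C4 are the bonds to look at again. At 96% of the stretch of the path in which the bonds change the electronic energy at B3LYP-D3(BJ)/def2-SVP in the gas phase is 23.8 kcal/mol below the complex of the two partners, with C7-C1 at 1.59 Å (bond order 0.98), O2-C4 at 1.65 Å (0.82).

The point at 96% of that stretch is not the path's end: its energy stands 13.2 kcal/mol above the minimum at the product end of the path. The path has a reaction energy in electronic energy between the minima at the two ends of the path at B3LYP-D3(BJ)/def2-SVP in the gas phase that comes to -37.0 kcal/mol. A basis as small as def2-SVP describes oxidised sulfur poorly. With the geometries unchanged, a better level, ωB97M-V/def2-TZVP, gives this step a reaction energy of -32.0 kcal/mol.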